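`C/[N+:2]([O-:5])=[CH:7]/c1cccc(Cl)c1.C[C:4]#[C:1]C(F)(F)F`

Student: What changes in this ring closure when the trifluoromethyl group on C1 is replaced by a hydroxymethyl group?

Tutor: Let us begin with the drawings and read them slowly. The trifluoromethyl member is `C/[N+:2]([O-:5])=[CH:7]/c1cccc(Cl)c1.C[C:4]#[C:1]C(F)(F)F>>C[N:2]1[O:5][C:4](C)=[C:1](C(F)(F)F)[C@H:7]1c1cccc(Cl)c1`, and the hydroxymethyl member is `C/[N+:2]([O-:5])=[CH:7]/c1cccc(Cl)c1.C[C:4]#[C:1]CO>>C[N:2]1[O:5][C:4](C)=[C:1](CO)[C@H:7]1c1cccc(Cl)c1`. In both, `C/[N+:2]([O-:5])=[CH:7]/c1cccc(Cl)c1` brings three reacting atoms in a row: C7, which carries the chlorophenyl ring, then N2, which carries a methyl group, then O5. The alkyne brings C1 and C4, and C4 carries a methyl group. C7-C1 forms and O5-C4 forms, closing a ring of five atoms. C7-N2 drops to a single bond, and the triple bond between C1 and C4 ends as a double bond.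

The one change sits directly on C1, an atom that gains a bond, and C1 is bonded to C4, the atom that gains the other new bond. Three questions are open. How far apart are the two barriers? What charge sits on C1 and on C4 while the bonds are forming? Where does each member end?

Take the barriers to begin with, and one convention for all the energies: the level is ωB97M-V/def2-TZVP//B3LYP-D3(BJ)/def2-SVP in the gas phase, the energies are given in electronic energy and a barrier is counted from the separated molecules, unless something else is named. In the calculation, going from the trifluoromethyl member to the hydroxymethyl member raises the barrier in electronic energy above the separated molecules at ωB97M-V/def2-TZVP//B3LYP-D3(BJ)/def2-SVP in the gas phase by 4.5 kcal/mol, from 9.7 kcal/mol to 14.2 kcal/mol. Does the comparison look alike at the level used for the geometries? There, the barrier in electronic energy above the separated molecules at B3LYP-D3(BJ)/def2-SVP in the gas phase for the trifluoromethyl member, 5.6 kcal/mol, is lower than that for the hydroxymethyl member, 10.1 kcal/mol.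

Now look at each transition state, with a second convention in hand: the charges are IAO charges and the bond orders are of Wiberg's kind, in the IAO basis, at B3LYP-D3(BJ)/def2-SVP. The transition state is early in both members. Set side by side, the two members are about the same in the mean share of their change in bond order that the two forming bonds have made, the charge on C7, the charge on O5 and the synchronicity, all at the transition state.

Turn your attention to what differs. Take C7-C1 now, the new bond at the atom that carries the varied group. What charge sits on C1 at the transition state? The computed structures answer directly: the charge on C1 at the transition state of the trifluoromethyl member, -0.20 e, is more negative than that at the transition state of the hydroxymethyl member, -0.14 e. Then comes O5-C4, the new bond at the neighbour of C1. What charge sits on C4 at that same point? For this atom, the charge on C4 at the transition state of the trifluoromethyl member, 0.09 e, is more positive than that at the transition state of the hydroxymethyl member, 0.03 e.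

Where does each member end? The trifluoromethyl member closes to `CC1=C(C(F)(F)F)[C@@H](c2cccc(Cl)c2)N(C)O1`, and the hydroxymethyl member closes to `CC1=C(CO)[C@@H](c2cccc(Cl)c2)N(C)O1`. Comparing those two ends, the reaction energy in electronic energy between the separate, relaxed molecules of the two sides at ωB97M-V/def2-TZVP//B3LYP-D3(BJ)/def2-SVP in the gas phase for the hydroxymethyl member, -49.4 kcal/mol, is higher than that for the trifluoromethyl member, -53.5 kcal/mol.

Does the charge on C4 go along with the barrier in this pair?

In this pair the lower barrier in electronic energy above the separated molecules at ωB97M-V/def2-TZVP//B3LYP-D3(BJ)/def2-SVP in the gas phase goes with the more positive charge on C4 at the transition state.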